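Question: in `CS[C:7](=[S:5])[O:3][c:2]1ccc(C#N)cc1>>CS[C:7]([S:5][c:2]1ccc(C#N)cc1)=[O:3]`, which bonds are new on the product side, which are gone, and between which labelled atoms?

Answer: on the left, C2 is a ring carbon of a benzene ring, and the ring carbon across from it carries the cyano group. O3 sits on C2 and links that ring to C7, and C7 also holds S5 by a double bond and a second sulfur atom that bears a methyl group. As drawn, from left to right, this step is a 1,3 shift of an aryl group from oxygen to sulfur in O-aryl thiono compounds.

The left molecule is a dithiocarbonate ester in which S5 is a terminal atom bound to C7 alone. The right molecule is an isomer of it, also a dithiocarbonate ester, in which O3 is the terminal atom, bound to C7 alone, and S5 is the link between C7 and the ring. C2-S5 is the new bond on the product side. C2-O3 is the bond that is gone. O3-C7 rises to a double bond, and C7-S5 drops to a single bond. C7 is a thiocarbonyl carbon on the left and a carbonyl carbon on the right, and in both molecules it has three neighbours.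

The geometries come from B3LYP-D3(BJ)/def2-SVP and stay the same at both levels; each reaction energy is taken between the reactant and the product, each at its lowest located minimum; the comparison is of electronic energies in the gas phase. For this step the calculation gives a reaction energy of -13.4 kcal/mol at B3LYP-D3(BJ)/def2-SVP and of -15.7 kcal/mol at B3LYP-D3(BJ)/def2-TZVP; that is a shift of -2.3 kcal/mol. In this class, with 253 steps counted, the median shift is -2.4 kcal/mol, with eight of ten between -2.9 kcal/mol and -2.2 kcal/mol; among those counted, this step lies inside that span. For a further step in this class, take 2.4 kcal/mol off its reaction energy at B3LYP-D3(BJ)/def2-SVP to estimate the one at B3LYP-D3(BJ)/def2-TZVP, allowing 0.5 kcal/mol (how far that span reaches from its median); it is the shift's spread that the margin measures: how near either level comes to the true value is another matter. Worked on this step, -13.4 kcal/mol less 2.4 kcal/mol makes -15.8 kcal/mol, against -15.7 kcal/mol at B3LYP-D3(BJ)/def2-TZVP; the difference, 0.1 kcal/mol, is inside the margin; if the 2.4 kcal/mol is left out, the gap comes to 2.3 kcal/mol.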